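`C[Si](C)(C)[C@H:5]1[CH:7]=[CH:1][O:6]1>>C[Si](C)(C)/[CH:5]=[CH:7]/[CH:1]=[O:6]`

`c1ccc(O[C@H:5]2[CH:7]=[CH:1][O:6]2)cc1>>c1ccc(O/[CH:5]=[CH:7]/[CH:1]=[O:6])cc1`

As drawn, from left to right, either reaction is a four-electron ring opening of a 2H-oxete.

The trimethylsilyl member and the phenoxy member share a four-membered ring of three carbons and one oxygen, and in both that ring opens to a chain. In each reactant O6 bridges C1 and C5, C1 and C7 carry the double bond of the ring, and C7 is joined to C5, the saturated ring carbon, which bears one hydrogen and the substituent. For both members O6-C5 breaks, and no bond forms between atoms that were apart. C1-C7 drops to a single bond. O6-C1 rises to a double bond, and C7-C5 rises to a double bond as well. The one group changed from member to member sits on C5, directly on an atom of the breaking bond. In the trimethylsilyl member C5 is bonded to the silicon of a group with three methyls; in the phenoxy member C5 is bonded to an oxygen that carries a phenyl ring. Each product is an open-chain aldehyde: C1 is the carbonyl carbon, O6 its oxygen, and the group stays on C5, at the other end of the chain of three carbons, drawn trans to C1 across the C7-C5 double bond.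

Two barriers that lie 1.0 kcal/mol or less apart count as too close to call; both kinds of energy are asked on one set of geometries, optimised at B3LYP-D3(BJ)/def2-SVP, with the harmonic frequencies from there; every barrier below is computed at B3LYP-D3(BJ)/def2-SVP in the gas phase; for either member a barrier is the height above the reactant at its lowest located minimum; a free energy here means 298.15 K and an ideal gas at 1 atm for every molecule. The trimethylsilyl member comes to a barrier of 25.4 kcal/mol in electronic energy, the phenoxy member to one of 11.0 kcal/mol; the gap is 14.4 kcal/mol, and the lower barrier is the phenoxy member's. The barriers in free energy are 23.1 kcal/mol for the trimethylsilyl member and 10.0 kcal/mol for the phenoxy member, a gap of 13.1 kcal/mol with the phenoxy member as the lower. The trimethylsilyl member's barrier moves by -2.3 kcal/mol from electronic energy to free energy, the phenoxy member's by -1.0 kcal/mol; the gap between the two, counted as the phenoxy member's barrier less the trimethylsilyl member's, changes from -14.4 kcal/mol to -13.1 kcal/mol, by 1.3 kcal/mol. Across 368 counted pairs of 264 reactions in this class, the median size of a barrier's move is 1.9 kcal/mol, that of a gap's move 0.4 kcal/mol; 1.0 kcal/mol or less holds for eight of ten gaps; 296 of the pairs have a gap that is called in electronic energy: in free energy the order is kept in 282 of these, turned round in none and too close to call in 14; the count holds this pair too. With a further pair of the class in view, the gap in electronic energy stands for the gap in free energy, give or take 1.0 kcal/mol in eight cases of ten; against a gap's 0.4 kcal/mol, a barrier's own median move is 1.9 kcal/mol: twice as much or more; these numbers leave aside how near the harmonic treatment comes to the truth. The gap of this pair moves by 1.3 kcal/mol, which lies beyond the 1.0 kcal/mol of eight in ten; the pair's order holds: the phenoxy member has the lower barrier in electronic energy and in free energy.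

How often such an estimate holds was counted on some computed cases of the class; for further cases it may hold less often.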